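Notes to self on the amino shift in `[H]/[N:1]=[C:2](/[CH:6]=[C:8](C)C)[NH:9]C>>C[C:8](C)([CH:6]=[C:2]=[NH:1])[NH:9]C`. The forecaster could see the two drawn structures, the list of bonds that change, the method and the medium. It could see no energy, no length and no bond order from the calculation.

What the drawings say: in the reactant `[H]/[N:1]=[C:2](/[CH:6]=[C:8](C)C)[NH:9]C` the methylamino nitrogen N9 sits on C2, which also carries the imine nitrogen N1 and the chain carbon C6. C6 is double-bonded to C8, and C8 bears two methyl groups. In the product `C[NH:9][C:8](C)(C)[CH:6]=[C:2]=[NH:1]` N9 sits on C8. N9-C8 forms and N9-C2 breaks. C8-C6 drops to a single bond, and C2-C6 rises to a double bond. The four atoms N9, C2, C6 and C8 make up the ring at the transition state; N1 stays outside it.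

The forecaster reasoned that the nitrogen would have to be partly bonded to both carbons inside that ring. It argued that a shift of this kind should have no easy one-step route, so the barrier was expected to be large. The forecaster thought that the reactant would give up its conjugation on the way to a cumulated product. It judged that the methyl groups on C8 should help electronically and get in the way of the approaching nitrogen. The forecaster concluded that the product would lie above the reactant, so the transition state should look like the product. It expected both changing bonds to be stretched, with the new one the shorter of the two.

Now the geometry. The optimised saddle point has an N9-C8 distance of 1.93 Å at the transition state, against an N9-C8 distance of 1.47 Å at the product end of the path. The blind forecast of 1.95 Å for N9-C8 at the transition state came out 0.02 Å too long, which counts as a hit. For the other bond the starting value is an N9-C2 distance of 1.40 Å at the reactant end of the path, and the saddle point shows an N9-C2 distance of 1.53 Å at the transition state. On this length, the forecast of 2.05 Å for N9-C2 came out 0.52 Å too long.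

Next question: how far has each bond come? A convention to fix beforehand: by bond order is meant the Wiberg bond order in the IAO basis, by charge the IAO charge, at B3LYP-D3(BJ)/def2-SVP. In these terms N9-C8 has made 51% of its change in bond order at the transition state, and N9-C2 has made 24% of its change in bond order. On average the two forming and breaking bonds stand at 38% of their change in bond order. Concerning the place of the saddle point on the path, the blind forecast that the transition state would be late does not hold: the saddle point is early. The motion at the saddle point has a single imaginary frequency of 535i cm-1, and of the stretching of the two forming and breaking bonds in the imaginary mode, N9-C8 makes up 97%. For the course as a whole, the path runs in two stages through a single transition state, with no minimum between them.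

Finally the height. Convention for energies: barriers are counted from the minimum at the reactant end of the path; unless something else is named they are given in electronic energy, in the gas phase, at ωB97M-V/def2-TZVP//B3LYP-D3(BJ)/def2-SVP. The calculation gives a barrier of 59.5 kcal/mol in electronic energy above the minimum at the reactant end of the path at ωB97M-V/def2-TZVP//B3LYP-D3(BJ)/def2-SVP in the gas phase. The blind forecast of 49.0 kcal/mol for the barrier in electronic energy above the minimum at the reactant end of the path at ωB97M-V/def2-TZVP//B3LYP-D3(BJ)/def2-SVP in the gas phase came out 10.5 kcal/mol too low.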